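How far along its path does the saddle point of this step lie, and where does that place it among steps of its kind?

Let us start at the reactant end of the path, before any bond has started to change, and write the reaction as drawn: `CCC[C@H:1]([CH3:8])[O:2][CH:5]=[O:7]>>CCC[CH:1]=[CH2:8].[O:2]=[CH:5][OH:7]`. The step drawn here, read from left to right, is an ester pyrolysis (syn elimination of an acid from a carboxylic or carbonic ester).

The molecule at this end is `CCC[C@H:1]([CH3:8])[O:2][CH:5]=[O:7]`, a formate ester. Take it atom by atom. C1 is the carbon that carries the ester oxygen O2, and as drawn it is a stereocentre. Its other three substituents are one hydrogen, a propyl chain and the methyl group whose carbon is C8. C1 is therefore a secondary carbon, and C8 has C1 as its one carbon neighbour. One of the three hydrogens on that methyl group is H8, the atom that travels in this step. O2 joins C1 to the formyl carbon C5, and C5 carries a hydrogen of its own and the carbonyl oxygen O7.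

At the other end of the path stand two molecules. The first is `[CH2:8]=[CH:1]CCC`, pentene, with its double bond at the end of the chain, between C1 and C8. C1 keeps the propyl chain, and C8 is now a methylene end. The second is `[O:2]=[CH:5][OH:7]`, formic acid, in which O2 is the carbonyl oxygen and O7 carries the former H8.

Set the two ends side by side and the changes can be read off. One bond forms: H8-O7, the new bond from the methyl hydrogen to the carbonyl oxygen. Two bonds break: H8-C8 on the methyl group, and C1-O2, which ties the pentyl skeleton to the ester oxygen. Three further bonds change their order. C8-C1 rises to a double bond. O2-C5 rises to a double bond. C5-O7 drops to a single bond. The two oxygens thus trade roles: the one bonded to two carbons ends as the carbonyl oxygen of the acid, and the carbonyl oxygen of the ester ends as the hydroxyl oxygen. The propyl chain on C1 and the hydrogen on C5 stay as drawn on both sides. At the saddle point the reacting atoms form a ring of six atoms: C1, O2, C5, O7, H8 and C8.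

Energies are electronic, at B3LYP-D3(BJ)/def2-SVP in the gas phase, counted from the minimum at the reactant end of the path; how far a bond has come means the share made of its change in Wiberg bond order between the path's two ends. This step's barrier is 44.0 kcal/mol and its reaction energy +13.4 kcal/mol. At the saddle point H8-O7 measures 1.33 Å (bond order 0.35), H8-C8 measures 1.30 Å (bond order 0.49) and C1-O2 measures 2.09 Å (bond order 0.30). On the mean the three forming and breaking bonds have come 54% of their way at the saddle point; the 54 steps of its class computed alike show a median of 53%, eight of ten between 50% and 55%: this step lies at the upper edge of that span. These steps split at their median reaction energy, +9.6 kcal/mol: the less uphill half has its saddle points at a median of 52%, the other half at 54%: in this class the two halves do not part clearly; this step is of the more uphill half. Its class beside two others computed alike, in the order of their median reaction energies; each gives that median and the median of how far the bonds have come at the saddle points: 158 steps of the kind a 1,3-dipolar cycloaddition of an azimine to an alkyne: -51.5 kcal/mol, 30%; 142 steps of the kind a loss of carbon dioxide from a beta-lactone ([2+2] cycloreversion to an alkene): -14.7 kcal/mol, 59%; this step's own class, 54 steps: +9.6 kcal/mol, 53%.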